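You start with what sits on and next to the reacting atoms in this step: `O=[C:1]1[C@H:6]2[C@@H](c3ccccn3)C[C@H:5]([CH:2]=[CH:8]2)[O:4]1>>O=[C:1]=[O:4].c1ccc([C@H]2C[CH:5]=[CH:2][CH:8]=[CH:6]2)nc1`. The step drawn here, read from left to right, is a retro-Diels-Alder loss of carbon dioxide from the bicyclic adduct of a 2-pyrone and an alkene.

What sits on C6? One hydrogen, and next to C6 stands a ring carbon that bears a pyridine ring, joined through the carbon beside the pyridine nitrogen. What sits on C5? One hydrogen, with a methylene group next to it. C5 and C6 are the bridgeheads of the reactant `O=[C:1]1[O:4][C@H:5]2[CH:2]=[CH:8][C@@H:6]1[C@@H](c1ccccn1)C2`, and three bridges join them. One is the ester group: O4 on C5, C1 on C6, and a carbonyl oxygen on C1. Another is the alkene: C2 on C5, C8 on C6, and a double bond between C2 and C8. The third is the methylene group with its pyridine-bearing neighbour.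

What do you find on the product side? Two molecules. One is carbon dioxide, `O=[C:1]=[O:4]`, which holds C1 and O4. The other is `c1ccc([C@H]2C[CH:5]=[CH:2][CH:8]=[CH:6]2)nc1`, a ring of six carbons with two carbon-carbon double bonds and the pyridine ring on one of its saturated carbons.

Which bonds are gone? C6-C1 breaks, and C5-O4 breaks. What becomes of the bonds that remain between the labelled atoms? C6-C8 rises to a double bond, and C2-C5 rises to a double bond. C8-C2 drops to a single bond. O4-C1 rises to a double bond, and that gives carbon dioxide its second carbon-oxygen double bond.

Both levels are run on one set of geometries, from B3LYP-D3(BJ)/def2-SVP; by reaction energy is meant the difference between the separate, relaxed molecules of the two sides; the comparison is of electronic energies in the gas phase.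

The reaction energy of this step is -8.5 kcal/mol at B3LYP/def2-SVP, -3.0 kcal/mol at B3LYP-D3(BJ)/def2-SVP; that is a shift of +5.5 kcal/mol.

For this class (384 counted steps), the same change of level shifts the reaction energy by +6.2 kcal/mol in the median, by +5.5 kcal/mol to +7.2 kcal/mol in eight of ten; this step is among those counted and lies at the lower end of that span.

On a further step of the class, the class's rule gives that step's reaction energy at B3LYP-D3(BJ)/def2-SVP as the one at B3LYP/def2-SVP plus 6.2 kcal/mol, give or take 1.0 kcal/mol (how far that span reaches from its median); the margin tells how well the one level can stand in for the other in this class, not how accurate either is.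

For this step the rule yields -8.5 kcal/mol plus 6.2 kcal/mol, that is -2.3 kcal/mol, where B3LYP-D3(BJ)/def2-SVP gives -3.0 kcal/mol; the two values lie 0.7 kcal/mol apart, inside the margin.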